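On seeing `C[N+:7](=[CH2:1])[N-:3]C(=O)C(F)(F)F.C[CH:2]=[CH2:5]>>C[N:7]1[CH2:1][CH2:5][C@@H:2](C)[N:3]1C(=O)C(F)(F)F`, the forecaster thought that the trifluoroacetyl group on N3 would pull electron density away from that nitrogen. As drawn, from left to right, this step is a 1,3-dipolar cycloaddition of an azomethine imine to an alkene. Partner A is `[CH2:1]=[N+:7](C)[N-:3]C(=O)C(F)(F)F`, which bears C1, N3 and N7, and partner B is `[CH2:5]=[CH:2]C`, which bears C2 and C5.

The drawing settles some things before any calculation. Two bonds form, C1-C5 and N3-C2. C1-N7 drops to a single bond, and C5-C2 drops to a single bond. C2 bears the methyl group, and N3 bears the trifluoroacetyl group. The product holds a five-membered ring.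

The rest has to be reasoned. The forecaster reasoned that the filled pi orbital of the alkene should feed the empty orbital of partner A. It expected the largest lobe of that empty orbital on C1. To the forecaster, C1-C5 would then be the site of the main overlap and the more advanced bond. The forecaster argued that N3-C2 would lag as a bond from the more substituted carbon to an acylated nitrogen. The forecaster judged that the alkene was unactivated and that the two molecules had no strong match. An entropy cost of joining two molecules would then come on top of the electronic barrier. The forecaster concluded that both forming bonds would still be long at the saddle point and that the transition state would be early.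

What has to be known first is the geometry of the saddle point, and the calculation has to supply it. The optimised structure has C1-C5 at 2.13 Å at the transition state, and the forecast of 2.20 Å for C1-C5 is 0.07 Å longer than the calculated value and counts as a hit. Across the other forming gap lies N3-C2 at 2.42 Å; the forecast of 2.50 Å for N3-C2 is 0.08 Å longer than the calculated value and counts as a hit. What do the finished bonds look like? The ring closes on C1-C5 at 1.53 Å at the product end of the path and N3-C2 at 1.49 Å.

Can a length be turned into a degree of bonding? That takes a defined measure. The bond orders are of Wiberg's kind, in the IAO basis and the charges are IAO charges, at B3LYP-D3(BJ)/def2-SVP. The saddle point then holds a C1-C5 bond order of 0.40 at the transition state and an N3-C2 bond order of 0.22. Across the two bonds drawn double in the reactants, it holds a C1-N7 bond order of 1.39 and a C5-C2 bond order of 1.55. How far along is that? C1-C5 has covered 38% of the way to its product bond order, and N3-C2 has covered 21% of the way to its product bond order. On average the two forming bonds stand at 30% of their change in bond order. The blind forecast that the transition state would be early holds: this is an early transition state.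

The orbitals of the two partners come next. Partner A has the HOMO of partner A at -6.8 eV at B3LYP-D3(BJ)/def2-SVP and the LUMO of partner A at -2.4 eV at B3LYP-D3(BJ)/def2-SVP. Partner B has the HOMO of partner B at -7.0 eV at B3LYP-D3(BJ)/def2-SVP and the LUMO of partner B at 0.4 eV at B3LYP-D3(BJ)/def2-SVP. Which pairing stands closer? The gap from the HOMO of partner A to the LUMO of partner B at B3LYP-D3(BJ)/def2-SVP, 7.2 eV, is larger than the gap from the HOMO of partner B to the LUMO of partner A at B3LYP-D3(BJ)/def2-SVP, 4.7 eV. Does charge cross at the saddle point? Partner B has given up 0.10 e of charge at the transition state, and partner A has taken up 0.10 e of charge at the transition state.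

Now the height of the step, and for that a convention has to be fixed: unless the sentence names something else, read every energy as free energy (low modes after Grimme, 1 atm) at M06-2X/def2-TZVP on geometries from B3LYP-D3(BJ)/def2-SVP in the gas phase and every barrier as measured from the separated molecules. What separates the two ends of the step? Between the two sides stands a reaction energy that comes to -26.8 kcal/mol between the separate, relaxed molecules of the two sides, in free energy (low modes after Grimme, 1 atm) at M06-2X/def2-TZVP//B3LYP-D3(BJ)/def2-SVP in the gas phase. What does it cost to bend the partners into shape, and what comes back from their contact? The 15.5 kcal/mol of electronic energy to distort partner A, the 5.9 kcal/mol of electronic energy to distort partner B and the electronic interaction energy of -18.4 kcal/mol between them add up to the barrier of 3.0 kcal/mol in electronic energy above the separated molecules at B3LYP-D3(BJ)/def2-SVP in the gas phase. How much does the free-energy height depend on the method? Keeping the structures of the saddle point and of the minima on both sides as B3LYP-D3(BJ)/def2-SVP gave them, the barrier in free energy (low modes after Grimme, 1 atm) above the separated molecules in the gas phase is 17.9 kcal/mol at B3LYP-D3(BJ)/def2-SVP, 17.1 kcal/mol at B3LYP-D3(BJ)/6-31G(d), 22.4 kcal/mol at M06-2X/6-311+G(d,p), 24.8 kcal/mol at ωB97X-D/def2-TZVP and 24.7 kcal/mol at M06-2X/def2-TZVP. The blind forecast of 25.0 kcal/mol for the barrier in free energy (low modes after Grimme, 1 atm) above the separated molecules at M06-2X/def2-TZVP//B3LYP-D3(BJ)/def2-SVP in the gas phase lies 0.3 kcal/mol over the calculated value and counts as a hit.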